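`O=[C:6]=[CH:1]Cl.CC(Cl)=[C:7]=[O:5]`

On seeing the two ketenes, the forecaster thought of the terminal carbon C1 as the nucleophilic end of one molecule and of the central carbon C7 as the electrophilic site of the other. The forecaster pictured these two carbons as the pair that would meet and set the course of the reaction. It reasoned that the chlorine beside C7 should make that site more electrophilic. It expected the methyl group to temper that effect slightly.

As drawn, from left to right, this step is a [2+2] cycloaddition of two ketenes to a 4-alkylidene beta-lactone (the diketene type).

What does the drawing itself show? C1 carries a chlorine and a hydrogen and is doubly bonded to C6, which carries a terminal oxygen. C7 is doubly bonded to O5 and also to the carbon that holds the methyl group and the second chlorine. Partner A is `O=[C:6]=[CH:1]Cl`, which bears C1 and C6, and partner B is `CC(Cl)=[C:7]=[O:5]`, which bears O5 and C7. Neither molecule has a ring at the start, and the product as drawn holds a four-membered ring. C1-C7 and C6-O5 are the new bonds. C1-C6 and C7-O5 each drop to a single bond. The carbon with the methyl group and the chlorine stays outside the ring, doubly bonded to C7, and C6 keeps its terminal oxygen as the carbonyl group of the lactone.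

How far should each new bond have come at the transition state? The forecaster reasoned that C1-C7 should lead and be fairly advanced by then. It expected C6-O5 to remain long at that point. The oxygen O5 would be pulled in only as C6 developed cationic character and as O5 itself took on negative character.

How high should the climb be? The forecaster reasoned that the chlorine substituents should lower the barrier by polarizing the two partners. It expected the methyl group to push the barrier back up a little. The forecaster concluded with a single figure from these two effects.

Where should the transition state lie along the path? The forecaster judged it central overall because C1-C7 should be largely formed while C6-O5 should only be beginning.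

Now to the structure itself. The optimised saddle point places C1-C7 at 1.94 Å at the transition state. The forecast of 1.95 Å for C1-C7 came out 0.01 Å too long, which counts as a hit. The new carbon-oxygen contact stands with C6-O5 at 2.34 Å. The forecast of 2.45 Å for C6-O5 came out 0.11 Å too long, which counts as a hit. At the far end of the path the ring stands closed, with C1-C7 at 1.50 Å at the product end of the path and C6-O5 at 1.39 Å.

How far have the bonds come in electronic terms? By bond order is meant the Wiberg bond order in the IAO basis, by charge the IAO charge, at B3LYP-D3(BJ)/def2-SVP. The two new contacts carry a bond order of 0.44 for C1-C7 at the transition state and a bond order of 0.12 for C6-O5. The drawn double bonds C1-C6 and C7-O5 carry a bond order of 1.32 for C1-C6 and a bond order of 1.58 for C7-O5. Counted as progress, C1-C7 has made 44% of its change in bond order, and C6-O5 has made 12% of its change in bond order. The two forming bonds have made 28% of their change in bond order on average. The blind forecast that the transition state would be central does not hold: this is an early transition state.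

What of the course of the path? The path runs in one stage, and along the path C6-O5 lags behind C1-C7.

Which pairing of frontier orbitals lies closer? The gap from the HOMO of partner A to the LUMO of partner B at B3LYP-D3(BJ)/def2-SVP, 4.6 eV, is larger than the gap from the HOMO of partner B to the LUMO of partner A at B3LYP-D3(BJ)/def2-SVP, 4.1 eV.

That leaves the energies. Unless something else is named, an energy here is an electronic energy at ωB97M-V/def2-TZVP on geometries from B3LYP-D3(BJ)/def2-SVP in the gas phase, and a barrier is counted from the separated molecules. Between the two ends of the step the calculation places a -40.2 kcal/mol reaction energy in electronic energy between the separate, relaxed molecules of the two sides at ωB97M-V/def2-TZVP//B3LYP-D3(BJ)/def2-SVP in the gas phase. The climb can be split into the cost of reshaping each partner and the attraction between the reshaped pair. The 9.4 kcal/mol of electronic energy to distort partner A, the 17.7 kcal/mol of electronic energy to distort partner B and the electronic interaction energy of -13.4 kcal/mol between them add up to the barrier of 13.7 kcal/mol in electronic energy above the separated molecules at B3LYP-D3(BJ)/def2-SVP in the gas phase. The final figure for the climb is a barrier in electronic energy above the separated molecules at ωB97M-V/def2-TZVP//B3LYP-D3(BJ)/def2-SVP in the gas phase that comes to 15.9 kcal/mol. The blind forecast of 26.0 kcal/mol for the barrier in electronic energy above the separated molecules at ωB97M-V/def2-TZVP//B3LYP-D3(BJ)/def2-SVP in the gas phase came out 10.1 kcal/mol too high.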